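`C=[C:4]([C:5](O)=[O:6])[C:7](N)=O`

The bond C7-O6 has to form. The bond C7-C4 has to break. You find both on this labelled reaction: `C=[C:4]([C:5](O)=[O:6])[C:7](N)=O>>C=[C:4]=[C:5](O)[O:6][C:7](N)=O`. The steps of one class all share one pattern of changing bonds between the same elements; in this step a carbon-oxygen bond forms, a carbon-carbon bond breaks, a carbon-carbon single bond becomes a double bond and a carbon-oxygen double bond becomes a single bond; the members are steps that start from one molecule, taken from two public data sets and computed anew. Membership goes by the changing bonds and by which of them share an atom, not by what else the molecule bears; the largest member has 10 non-hydrogen atoms.

What is the starting molecule? It is an open-chain alkene with a methylene end, and its inner alkene carbon, C4, carries two carbonyl groups. One belongs to a carboxylic acid: C5 bears a hydroxyl group and the carbonyl oxygen O6. The other belongs to a primary amide: C7 bears an amino group and a carbonyl oxygen of its own, which has no label. What becomes of C7? The bond C7-C4 breaks, and C7 takes O6 as its partner through the new bond C7-O6. Which atoms take part? Four of them do: C4, C5, O6 and C7, and at the saddle point these reacting atoms form a ring of four atoms. Now look at the two bonds between them that remain. C5-C4 rises to a double bond, and C5-O6 drops to a single bond. What do you have in the product? An allene: C4 now bears two double bonds, one to the methylene carbon and one to C5, and no substituent. C5 bears the hydroxyl group and O6, and O6 links C5 to C7, the carbon of a carbamate group.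

Both barriers count from the minimum at the reactant end of the path, at B3LYP-D3(BJ)/def2-SVP, with geometries and harmonic frequencies of that level, as an ideal gas at 298.15 K and 1 atm; in this class one molecule passes through the saddle point. A free energy of activation holds more than the electronic barrier: the changes in zero-point energy and thermal enthalpy, and the entropy change times minus the temperature. In electronic energy the barrier is 81.5 kcal/mol, in free energy 79.1 kcal/mol: this step's correction comes to -2.4 kcal/mol. Among 244 steps of this class the correction runs from -3.2 kcal/mol to -0.4 kcal/mol in four cases of five, with -1.8 kcal/mol as its median; the step told here lies inside that range. The rule to carry over: electronic barrier less 1.8 kcal/mol gives the barrier in free energy, within 1.4 kcal/mol for at least four in five counted steps. Here: 81.5 kcal/mol less 1.8 kcal/mol leaves 79.7 kcal/mol, against 79.1 kcal/mol computed: 0.6 kcal/mol apart, inside the margin.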